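`C/[N:5]=[CH:6]/[NH:4][C:2]#N`

A: In the reactant N5 carries the methyl group, N4 carries a hydrogen and the cyano group, and C6, with its one hydrogen, links the two nitrogens. The step as drawn is `C/[N:5]=[CH:6]/[NH:4][C:2]#N>>[H]/[N:4]=[CH:6]/[N:5](C)[C:2]#N`.

B: So what moves?

A: The cyano group. N5-C2 forms and N4-C2 breaks, while N4-C6 rises to a double bond and C6-N5 drops to a single bond. The methyl group stays on N5 and the hydrogen stays on N4. N4, C6, N5 and C2 make up the ring of four atoms at the transition state.

B: What would one expect from the structures alone?

A: The forecaster reasoned that the nitrile carbon could accept electron density from the lone pair of the incoming nitrogen. It reasoned that the departing nitrogen would take back its electrons. Such a shift should be easier than that of a plain alkyl group.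

B: And what would keep the barrier up?

A: The forecaster argued that a four-membered cyclic arrangement would be costly. It reasoned that a linear nitrile carbon would be reluctant to become trigonal.

B: Where should the top sit, then?

A: The forecaster thought reactant and product should lie very close in energy since the methyl group would have little preference between the two nitrogens. It concluded that the transition state should sit roughly midway. The forecaster expected the breaking and forming bonds to C2 to be about equally developed and to change together. It pictured one swing of the cyano group with no intermediate-like stretch.

B: Let us go to the calculation. What are the conventions?

A: For the energies, unless something else is named, an energy here is an electronic energy at B3LYP-D3(BJ)/def2-SVP in the gas phase, and a barrier is counted from the minimum at the reactant end of the path. For the bonds, charges are IAO charges and bond orders are Wiberg bond orders in the IAO basis.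

B: What do N5-C2 and N4-C2 look like near the top of the path?

A: 50% into the stretch of the path in which the bonds change, the electronic energy at B3LYP-D3(BJ)/def2-SVP in the gas phase stands at 45.0 kcal/mol above the minimum at the reactant end of the path; N5-C2 is 1.59 Å long (bond order 0.70), N4-C2 is 1.56 Å long (0.76).

B: Where does the transition state lie?

A: The transition state lies at 51% of the stretch of the path in which the bonds change.

B: And how high is that saddle point?

A: The climb comes out as a barrier of 45.0 kcal/mol in electronic energy above the minimum at the reactant end of the path at B3LYP-D3(BJ)/def2-SVP in the gas phase. Beside it stands a barrier of 45.2 kcal/mol in electronic energy above the minimum at the reactant end of the path at ωB97M-V/def2-TZVP//B3LYP-D3(BJ)/def2-SVP in the gas phase. On the height, the blind forecast of 38.0 kcal/mol for the barrier in electronic energy above the minimum at the reactant end of the path at B3LYP-D3(BJ)/def2-SVP in the gas phase lies 7.0 kcal/mol under the calculated value.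

B: And its position on the path?

A: The blind forecast that the transition state would be central holds: judged by how far the bond changes have come, the transition state is central.

B: What of the course of the bond changes?

A: The forecast that the path would run in one stage holds: along the path the bonds change in one stage. On the sequence of the two bonds, the forecast that the two bonds would change together along the path has the numbers leaning against it: the bond orders near the top put the forming of N5-C2 ahead of the breaking of N4-C2, though not by enough on every measure for a firm call.

B: Now N5-C2 and N4-C2 on the other side of the top?

A: 98% into the stretch of the path in which the bonds change, the electronic energy at B3LYP-D3(BJ)/def2-SVP in the gas phase stands at 17.5 kcal/mol above the minimum at the reactant end of the path; N5-C2 is 1.37 Å long (bond order 1.09), N4-C2 is 2.16 Å long (0.08). At 98% of that stretch the path is not yet at its end: the energy there lies 16.5 kcal/mol above the minimum at the product end of the path. The calculation gives a reaction energy of 1.0 kcal/mol in electronic energy between the minima at the two ends of the path at B3LYP-D3(BJ)/def2-SVP in the gas phase.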